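How do I read this step, from its structures to its barrier?

Start with the drawing, `C[CH3:8].N[C:4](N)=[N:5]O>>C[CH2:8][C:4](N)(N)[NH:5]O`: C8 carries a methyl group, C4 carries two amino groups, and N5 carries a hydroxyl group. A class here gathers steps in which the same bonds change; in this step a carbon-carbon bond forms, a hydrogen-nitrogen bond forms, a carbon-hydrogen bond breaks and a carbon-nitrogen double bond becomes a single bond; its fellow members are steps that start from two molecules, from a public data set, recomputed here. Of a structure only the changing bonds, and which of them have an atom in common, decide on membership; 10 non-hydrogen atoms is the largest member's size.

The molecule on the left is ethane, and its reacting atoms are C8, one of its two carbons, and H8, one of the three hydrogens on C8. The molecule on the right is a hydroxyguanidine, and its reacting atoms are C4, the central carbon, and N5, the nitrogen joined to C4 by the double bond. Neither partner carries a charge as drawn. C8-H8 breaks, and H8 ends up on N5 as H8-N5 forms; C8 joins C4 as C8-C4 forms, and C4-N5 drops to a single bond. At the saddle point C8, H8, N5 and C4 form a ring of four atoms. In the product, C4 bears an ethyl group, whose methylene end is C8, along with its two amino groups and N5, while N5 bears the former H8 along with its hydroxyl group and C4.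

One level throughout, B3LYP-D3(BJ)/def2-SVP, gas phase, geometries and harmonic frequencies included; in this class two molecules meet at the saddle point; each barrier is taken from the separated molecules. A barrier with zero-point energy is the electronic barrier plus the change in the energy that vibrations retain at absolute zero. This step has an electronic barrier of 76.2 kcal/mol; with zero-point energy it stands at 73.6 kcal/mol: a correction of -2.6 kcal/mol. Among 75 steps of this class the correction runs from -2.5 kcal/mol to -0.5 kcal/mol in four cases of five, with -1.8 kcal/mol as its median; the step told here lies under that range. With only the electronic barrier of a further step in hand: take off 1.8 kcal/mol, keep 1.3 kcal/mol as margin; at least four of five counted steps lay inside. 76.2 kcal/mol less 1.8 kcal/mol leaves 74.4 kcal/mol; computed: 73.6 kcal/mol; the gap, 0.8 kcal/mol, lies inside the margin; the margin is the longer of that range's two sides from the median, so a step beyond the end nearer the median can still lie inside it.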